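What the forecaster could see was this drawing, `CS[C:10]1=[C:11](C)[C@@H:6]2[C:3](C)=[CH:2][C@H:1]1[C:9](=O)[O:7]2>>CS[c:10]1[cH:1][cH:2][c:3](C)[cH:6][c:11]1C.O=[C:9]=[O:7]`, together with the bonds that change, the level and the medium; what it could not see was any number from the calculation. The step drawn here, read from left to right, is a retro-Diels-Alder loss of carbon dioxide from the bicyclic adduct of a 2-pyrone and an alkyne.

What can be read off the drawing alone? C9 carries the carbonyl oxygen and is bonded to O7, and this pair bridges the ring between C1 and C6. C1-C9 and C6-O7 break, and C9 leaves with O7 as carbon dioxide, `O=C=O`. The ring runs through C1, C2, C3, C6, C11 and C10, with its drawn double bonds between C2 and C3 and between C10 and C11. C3 and C11 each carry a methyl group, and C10 carries the methylthio group. These ring carbons end up in the benzene ring of `CSc1ccc(C)cc1C`.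

Three things have to be settled from there: how high the barrier is, how long the two breaking bonds are at the transition state, and where that transition state lies along the path. The forecaster reasoned that the step would run strongly downhill. It concluded that the transition state would be early and would resemble the reactant.

For the two bonds, the forecaster reasoned that C1-C9 would start as the longer bond and that the neighbouring carbonyl group could begin to delocalize as this bond breaks. The forecaster guessed a length for each bond at the transition state, with C1-C9 the longer of the two.

For the height, the forecaster assumed that the methylthio group and the methyl groups would have a small effect on the barrier, since it placed them off the breaking bonds. It also thought that a bicyclic lactone of this type would need moderate heating, and it fixed its barrier on that reasoning.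

Before any height can be trusted, its terms must be stated. Unless something else is named, an energy here is an electronic energy at M06-2X/def2-TZVP on geometries from B3LYP-D3(BJ)/def2-SVP in the gas phase, and a barrier is counted from the minimum at the reactant end of the path.

How high, then, is the climb from the adduct? The calculation gives a barrier of 19.3 kcal/mol in electronic energy above the minimum at the reactant end of the path at M06-2X/def2-TZVP//B3LYP-D3(BJ)/def2-SVP in the gas phase. The blind forecast of 27.0 kcal/mol for the barrier in electronic energy above the minimum at the reactant end of the path at M06-2X/def2-TZVP//B3LYP-D3(BJ)/def2-SVP in the gas phase lies 7.7 kcal/mol over the calculated value.

A barrier alone leaves the energy balance of the step open, and that needs its own number. The step has a -47.3 kcal/mol reaction energy in electronic energy between the minima at the two ends of the path at M06-2X/def2-TZVP//B3LYP-D3(BJ)/def2-SVP in the gas phase.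

Is there a genuine saddle point between these two ends, and does anything interrupt the way there? The optimised structure has a single imaginary frequency of 461i cm-1, and the path runs in one stage.

Now the geometry of that structure, one bond at a time. The carbon-carbon bridge bond comes in with a C1-C9 distance of 1.54 Å at the reactant end of the path and stands at a C1-C9 distance of 1.68 Å at the transition state. The forecast of 2.15 Å for C1-C9 is 0.47 Å longer than the calculated value.

The carbon-oxygen bond needs the same two numbers: a C6-O7 distance of 1.46 Å at the reactant end of the path and a C6-O7 distance of 1.94 Å at the transition state. The forecast of 2.05 Å for C6-O7 is 0.11 Å longer than the calculated value and counts as a hit. The guess that C1-C9 would be the longer of the two bonds at the transition state does not hold.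

A distance cannot say how much of a bond remains, and a second measure has to answer that. By bond order is meant the Wiberg bond order in the IAO basis, by charge the IAO charge, at B3LYP-D3(BJ)/def2-SVP. The bond order of C1-C9 at the transition state, 0.73, is larger than that of C6-O7, 0.44.

What has happened meanwhile in the ring and in the departing fragment? The two drawn double bonds show a C2-C3 bond order of 1.73 at the transition state and a C10-C11 bond order of 1.56. Around C1 the ring has a C1-C2 bond order of 1.06 and a C1-C10 bond order of 1.06. Around C6 it has a C3-C6 bond order of 1.11 and a C6-C11 bond order of 1.20. Within the departing fragment stands an O7-C9 bond order of 1.38.

Do the atoms of that fragment carry a changed charge? O7 has -0.34 e on O7 at the reactant end of the path and -0.42 e on O7 at the transition state. C9 has 0.52 e on C9 at the reactant end of the path and 0.52 e on C9 at the transition state.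

Which bond carries the motion across the saddle point? C6-O7 makes up 73% of the stretching of the two breaking bonds in the imaginary mode, and C1-C9 makes up 27% of the stretching of the two breaking bonds in the imaginary mode.

How do the two breaking bonds stand relative to each other? C6-O7 is further along than C1-C9 at the transition state, and along the path C1-C9 lags behind C6-O7. The pair has a synchronicity of 0.58 at the transition state.

One question remains: how much of the whole change has happened at the saddle point? C1-C9 has covered 21% of the way to its product bond order at the transition state, and C6-O7 has covered 51% of the way to its product bond order. The two breaking bonds have made 36% of their change in bond order on average. On the position of the transition state along the path, the blind forecast that the transition state would be early holds: the transition state is early.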